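Read off first: in `C[S:5]c1ccoc1` the sulfur S5 has two carbon neighbours, a methyl group and a furan ring, which is a five-membered ring with one oxygen. One ring carbon lies between the ring oxygen and the ring carbon that bears S5. As drawn, S5 has no oxygen on it and carries no formal charge. In `[O:2]=[C:8]([O:1][OH:4])c1ccc(Cl)cc1` the reacting end is a peroxy acid group on a benzene ring, with a chlorine para to that group. C8 is the ring's carbon substituent: it holds O2 by a double bond and O1 by a single bond. O1 is bonded to O4, and O4 bears H4. Written out, the step is `C[S:5]c1ccoc1.Clc1ccc([C:8](=[O:2])[O:1][OH:4])cc1>>C[S@:5](c1ccoc1)=[O:4].Clc1ccc([C:8]([OH:2])=[O:1])cc1`.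

The step drawn here, read from left to right, is an oxidation of a sulfide or thiophene at sulfur by a peracid.

The oxygen that reaches sulfur is O4, the outer oxygen of the peroxy chain, the one bearing H4. S5-O4 forms and O4-O1 breaks, and the oxygen-oxygen link is lost. H4 moves within the acid part: O4-H4 breaks and H4-O2 forms, placing H4 on what was the carbonyl oxygen. O1-C8 rises to a double bond and C8-O2 drops to a single bond. The bonds of the furan ring and of the chlorinated benzene ring stay as drawn. New in `C[S@@:5](=[O:4])c1ccoc1` is the oxygen on S5, drawn doubly bonded, beside the methyl group and the furan ring, and S5 is drawn with a defined configuration. New in `[O:1]=[C:8]([OH:2])c1ccc(Cl)cc1` is a carboxylic acid group, with O1 as its carbonyl oxygen and O2 as its hydroxyl oxygen.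

Both barriers are electronic energies in the gas phase, counted from the separated molecules, on geometries from B3LYP-D3(BJ)/def2-SVP. The barrier of this step: 3.5 kcal/mol at B3LYP-D3(BJ)/def2-SVP; 4.0 kcal/mol at B3LYP-D3(BJ)/def2-TZVP; the move, +0.5 kcal/mol. For that change the class's median is +0.6 kcal/mol over 56 steps computed alike; eight of ten lie between -0.8 kcal/mol and +2.1 kcal/mol; this step lies inside that span. What to allow for on a next step of this class computed alike: 1.5 kcal/mol around the barrier at B3LYP-D3(BJ)/def2-SVP with the class's median added, as in eight of ten or more of these steps. Held against this step: the sum, 4.1 kcal/mol, lies 0.1 kcal/mol from the barrier at B3LYP-D3(BJ)/def2-TZVP, 4.0 kcal/mol: inside the allowance.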